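`C=C[N:4]=[N+:8]=[N-:3].CC(C)OC[C:6]#[CH:2]>>C=C[n:4]1[n:8][n:3][cH:2][c:6]1COC(C)C`

`C=C[N:4]=[N+:8]=[N-:3].FC(F)(F)C[C:6]#[CH:2]>>C=C[n:4]1[n:8][n:3][cH:2][c:6]1CC(F)(F)F`

The pair shown is made of two reactions of a single class: from left to right as drawn, a 1,3-dipolar cycloaddition of an azide to an alkyne each time.

Same in both: the left-hand side holds one azide, the chain N4, N8, N3 with a vinyl group on N4, plus a terminal alkyne whose C2 carries the hydrogen and whose C6 carries a methylene. The azide is drawn with a formal plus on N8 and a formal minus on N3. Each right-hand side is one molecule with a five-membered ring. Its ring atoms are N4, N8, N3, C2 and C6, and the formal charges are gone. New on the right, for both reactions: N4-C6 and N3-C2 form. Nothing is severed: every pair of atoms bonded on the left is still bonded on the right. C6-C2 is drawn triple on the left and stands as a ring bond on the right. The one changed group hangs on that methylene. In the isopropoxy member it is the isopropoxy group, attached through its oxygen; in the trifluoromethyl member it is the trifluoromethyl group, attached through its carbon. On the left, the methylene stands between this group and C6, so the group is further off from the reacting atoms. On the right, the methylene sits on ring atom C6, now also bonded to N4, and the group again stands beyond it, further off.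

What is compared throughout is the electronic reaction energy in the gas phase; a reaction energy is, for both members, the difference between the separate, relaxed molecules of the two sides, left-hand side subtracted from right-hand side; two reaction energies within 1.0 kcal/mol of each other are too close to call; otherwise the more negative one is named as the lower; structures are not part of the comparison: reactants and products are those optimised at B3LYP-D3(BJ)/def2-SVP for both levels.

The isopropoxy member's reaction energy at B3LYP/def2-SVP amounts to -68.0 kcal/mol, the trifluoromethyl member's to -66.2 kcal/mol; the two differ by 1.8 kcal/mol, with the isopropoxy member the lower.

At B3LYP-D3(BJ)/def2-SVP the isopropoxy member shows a reaction energy of -75.1 kcal/mol, the trifluoromethyl member one of -72.3 kcal/mol: the isopropoxy member is lower in reaction energy by 2.8 kcal/mol.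

Subtracting the isopropoxy member's reaction energy from the trifluoromethyl member's gives the energy of a formal exchange: the trifluoromethyl member's reaction forwards, the isopropoxy member's backwards.

On going from B3LYP/def2-SVP to B3LYP-D3(BJ)/def2-SVP the reaction energy of the isopropoxy member shifts by -7.1 kcal/mol, the one of the trifluoromethyl member by -6.1 kcal/mol; the difference reads +1.8 kcal/mol at B3LYP/def2-SVP and +2.8 kcal/mol at B3LYP-D3(BJ)/def2-SVP and so changes by 1.0 kcal/mol.

Within the class (420 counted pairs from 327 reactions), 0.5 kcal/mol is the median size of a difference's change, 6.4 kcal/mol that of a reaction energy's shift; in eight pairs out of ten the change is 1.0 kcal/mol or less; a lower member is named at B3LYP/def2-SVP in 267 pairs; at B3LYP-D3(BJ)/def2-SVP that member stays lower in 229, gives way in 3, and the call is too close in 35; that count includes this pair.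

In the case of one more pair from this class, the difference at B3LYP/def2-SVP is kept as the estimate at B3LYP-D3(BJ)/def2-SVP, with 1.0 kcal/mol either way covering eight cases out of ten; of the 267 ranked pairs the ranking survives in 229; for a single reaction energy the median shift is 6.4 kcal/mol, two times the difference's 0.5 kcal/mol or more; agreement between the two settings is counted; the accuracy of either level is a separate matter.

This pair's own difference changes by 1.0 kcal/mol between the two settings, within the rule's 1.0 kcal/mol; the isopropoxy member stays the lower member, at B3LYP/def2-SVP and at B3LYP-D3(BJ)/def2-SVP.

How often such an estimate holds was counted on some computed cases of the class; for further cases it may hold less often.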